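`O=c1o[cH:2][cH:8][cH:1][c:5]1C(F)(F)F.Br[C:6]#[CH:3]>>O=C1O[C@@H:2]2[CH:8]=[CH:1][C@@:5]1(C(F)(F)F)[CH:3]=[C:6]2Br`

`O=c1o[cH:2][cH:8][cH:1][c:5]1C(F)(F)F.FC(F)(F)[C:6]#[CH:3]>>O=C1O[C@H:2]2[CH:8]=[CH:1][C@:5]1(C(F)(F)F)[CH:3]=[C:6]2C(F)(F)F`

One class holds both reactions shown: taken from left to right as drawn, either one is a Diels-Alder reaction of a 2-pyrone with an alkyne.

In both the bromo member and the trifluoromethyl member, one partner on the left-hand side is the pyrone `O=c1o[cH:2][cH:8][cH:1][c:5]1C(F)(F)F`, a six-membered ring of the ring oxygen, the carbonyl carbon and the four carbons C5, C1, C8 and C2, with a trifluoromethyl group on C5. The other partner is an alkyne whose triple bond joins C6 to C3, which bears hydrogen: `[CH:3]#[C:6]Br` in the bromo member, `[CH:3]#[C:6]C(F)(F)F` in the trifluoromethyl member. The right-hand side holds a single molecule, `O=C1O[C@@H:2]2[CH:8]=[CH:1][C@@:5]1(C(F)(F)F)[CH:3]=[C:6]2Br` in the bromo member and `O=C1O[C@H:2]2[CH:8]=[CH:1][C@:5]1(C(F)(F)F)[CH:3]=[C:6]2C(F)(F)F` in the trifluoromethyl member. Two bonds form in both reactions, C5-C3 and C2-C6, and no bond breaks. C5-C1 drops to a single bond, and so does C8-C2. C1-C8 rises to a double bond. C3-C6, a triple bond on the left-hand side, is a double bond on the right-hand side. C2 and C5 are now bridgeheads, linked through C8 and C1, through C6 and C3, and through the ring oxygen and the carbonyl carbon. The one group that is changed is the group on C6: a bromine atom in the bromo member, a trifluoromethyl group in the trifluoromethyl member. On both sides it stands directly on an atom whose bonds change: on the left-hand side on one end of the triple bond, on the right-hand side on one end of the double bond C3-C6 and of the new bond C2-C6.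

One definition serves both members: right-hand side less left-hand side, taken between the separate, relaxed molecules of the two sides; in the solvent model no structure is relaxed again: reactants and products stand as optimised in the gas phase; two reaction energies within 1.0 kcal/mol of each other are too close to call; otherwise the more negative one is named as the lower; the level B3LYP-D3(BJ)/def2-SVP and electronic energy are common to the four reaction energies.

In the gas phase, -42.7 kcal/mol is computed as the reaction energy of the bromo member, -43.9 kcal/mol as that of the trifluoromethyl member: the trifluoromethyl member is lower in reaction energy by 1.2 kcal/mol.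

The bromo member's reaction energy in a conductor-like polarizable continuum model of acetonitrile amounts to -40.2 kcal/mol, the trifluoromethyl member's to -41.4 kcal/mol: the trifluoromethyl member is lower in reaction energy by 1.2 kcal/mol.

The trifluoromethyl member's reaction energy less the bromo member's equals the energy of an exchange on paper, in which the trifluoromethyl member's reaction runs forwards and the bromo member's backwards.

The shifts from the gas phase to the conductor-like model of acetonitrile are +2.5 kcal/mol (the bromo member) and +2.5 kcal/mol (the trifluoromethyl member): the difference stays at -1.2 kcal/mol, the same to the tenth.

For 533 pairs from 315 reactions of the class, this change of medium shifts a reaction energy by 2.0 kcal/mol and the difference within a pair by 0.5 kcal/mol, median sizes; in eight pairs out of ten the difference changes by at most 0.9 kcal/mol; 414 pairs can be ranked in the gas phase, and in the conductor-like model of acetonitrile the ranking is unchanged in 383, reversed in none and lost, as too close, in 31; this pair is part of that count.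

In the case of one more pair from this class, take the difference in the conductor-like model of acetonitrile to be its value in the gas phase: within 0.9 kcal/mol of that value eight times out of ten; in 383 of the 414 ranked pairs the lower member stays the same; for a single reaction energy the median shift is 2.0 kcal/mol, two times the difference's 0.5 kcal/mol or more; whether the continuum model is right in itself, these counts do not say.

In this pair the difference is the same to the tenth at both settings, within the rule's 0.9 kcal/mol; the ranking is the same both times: the trifluoromethyl member lies lower in the gas phase and in the conductor-like model of acetonitrile.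

How often such an estimate holds was counted on some computed cases of the class; for further cases it may hold less often.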